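Begin where the forecaster began. What could it see? It had the structures, the bonds that change, the level and the medium. What could it not see? It had none of the calculation's numbers. You have the same drawing in front of you: `c1cccc(c1)NC(=O)NNC(c1ccc(nc1C)-[c:8]1[cH:3][c:4](c(OC)c(c1)OC)OC)=O.[CH3:2]>>O([C:4]1=C(C(=C[C:8]([C@@H:3]1[CH3:2])c1nc(c(cc1)C(NNC(=O)Nc1ccccc1)=O)C)OC)OC)C`. The drawing shows an addition of a small carbon radical to a carbon of a six-membered aromatic ring.

Read the labels with care. C2 is the carbon of the methyl radical, and C3 is a ring carbon bearing hydrogen. C3 stands between C8, which carries the pyridine ring, and C4, which carries a methoxy group. C3-C2 is the new bond, and in the drawn product C3-C8 and C4-C3 are single bonds.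

So how high should the barrier be? The forecaster reasoned that the new carbon-carbon sigma bond would make the step release energy, and that the lost ring stabilization would moderate that drive. It reasoned that attack at C3 would spread the unpaired electron over C8, C4 and the ring carbon para to C3. It thought the spin at C8 would reach into the pyridine ring, and that this should give the main stabilization. The forecaster judged that the methoxy groups at C4 and the para position would add a smaller share. The methyl radical should be nearly neutral in polarity, so the forecaster thought the ring should neither help nor hinder it much. It expected an electronic barrier slightly below that of an unsubstituted benzene ring. The forecaster reasoned that joining two separate species would cost translational and rotational entropy, and that this cost would come on top of the electronic barrier.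

And the forming bond? The transition state should be early, and the forecaster reasoned that C3-C2 would stay well beyond a normal single bond. It expected the stabilized product radical to push that distance slightly longer.

Now turn to the calculation. A word on the energies: the scale is gas-phase free energy (Grimme's treatment of low modes, 298 K, 1 atm), from the isolated molecules. The geometries and energies rest on a neural network potential named OrbMol v2.

What about the overall energy? The step comes with a -6.2 kcal/mol reaction energy between the separate, relaxed molecules of both sides. And how high is the climb? The computation shows a barrier of 17.6 kcal/mol. The blind forecast of 16.5 kcal/mol for the barrier lies 1.1 kcal/mol under the calculated value. A single starting conformer stands behind the barrier.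

Look at the two ring bonds next. You have C3-C8 of length 1.39 Å in the path's first minimum and a C4-C3 distance of 1.39 Å at the start of the path. Then come a C3-C8 distance of 1.41 Å at the transition state and a C4-C3 distance of 1.42 Å in the transition state. Next stand a C3-C8 distance of 1.51 Å at the product end of the path and a C4-C3 distance of 1.50 Å at the product end of the path.

Last, the new bond itself. It comes with a C3-C2 separation of 1.55 Å at the product end and a C3-C2 distance of 2.22 Å in the transition state. The guess of 2.29 Å for C3-C2 is 0.07 Å longer than the calculated value. The potential was fitted to ωB97M-V with def2-TZVPD. The energy of the separated reactants was raised by four tenths of a kcal/mol, a correction fitted to DFT on steps of this kind.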